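The two reactants are `C[C:2](N)=[O:3]` and `C=[CH:6][NH:4]N`. In the first, C2 is a carbonyl carbon that carries a methyl group and an amino group and is doubly bonded to O3. In the second, N4 is the inner nitrogen of a hydrazine unit: it bears one hydrogen, a terminal amino group, and the vinyl carbon C6, which is itself doubly bonded to a methylene end. The product is `C=[CH:6][O:3][C@@:2](C)(N)[NH:4]N`. Here C2 has four single bonds, to the methyl group, the amino group, O3 and N4, and the vinyl group sits on O3. Reading one drawing against the other gives the list of changes. C2-N4 forms. O3-C6 forms. N4-C6 breaks. C2-O3 drops to a single bond. The vinyl group thus leaves nitrogen for oxygen while the nitrogen attaches itself to the former carbonyl carbon, and the reacting atoms C2, O3, C6 and N4 form a ring of four atoms at the transition state.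

Three questions remain open. Where on the path does the transition state lie? Do the changing bonds move together or one after the other? How high is the barrier?

Two conventions are needed to follow the path: bond orders are Wiberg bond orders in the IAO basis, and unless something else is named, an energy here is an electronic energy at B3LYP-D3(BJ)/def2-SVP in the gas phase, and a barrier is counted from the complex of the two partners.

The place to start is the reactant end, with attention to the separations across the four-membered arrangement and to the bond that still holds the vinyl group on nitrogen. In the calculation, 2% into the stretch of the path in which the bonds change, the electronic energy at B3LYP-D3(BJ)/def2-SVP in the gas phase stands at 17.5 kcal/mol above the complex of the two partners; C2-N4 is 2.29 Å long (bond order 0.09), O3-C6 is 2.47 Å long (0.01), N4-C6 is 1.39 Å long (1.11).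

The next thing to look at is the top of the profile, again through the same three contacts: the distance from the carbonyl carbon to nitrogen, the distance from oxygen to the vinyl carbon, and the bond that is to be given up. As for its position, the transition state lies at 57% of the stretch of the path in which the bonds change. At that point, 57% into the stretch of the path in which the bonds change, the electronic energy at B3LYP-D3(BJ)/def2-SVP in the gas phase stands at 68.1 kcal/mol above the complex of the two partners; C2-N4 is 1.56 Å long (bond order 0.80), O3-C6 is 1.70 Å long (0.56), N4-C6 is 1.64 Å long (0.71).

The question of sequence concerns the two new bonds and then the nitrogen, which takes part both in a bond that is made and in one that is given up. For the new bonds, along the path O3-C6 lags behind C2-N4. For the two bonds at nitrogen, along the path C2-N4 changes before N4-C6.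

What remains is the height of the climb. The optimised path yields a barrier of 68.1 kcal/mol in electronic energy above the complex of the two partners at B3LYP-D3(BJ)/def2-SVP in the gas phase. A single-point evaluation on the same geometries returns a barrier of 64.3 kcal/mol in electronic energy above the complex of the two partners at ωB97M-V/def2-TZVP//B3LYP-D3(BJ)/def2-SVP in the gas phase.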